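Which groups sit at the reacting atoms of `C[C:3]1(C)[N:5]=[N:4][C:6]2(CCCCC2)[S:8]1`? C3 bears two methyl groups. C6 is the spiro carbon shared with a cyclohexane ring. Neither carbon carries a hydrogen. Each is bonded to S8 and to one nitrogen of the azo unit: C3 to N5, C6 to N4. These five atoms make up a ring of five, and N5 and N4 are joined in it by a double bond.

What is the reaction as drawn? It is `C[C:3]1(C)[N:5]=[N:4][C:6]2(CCCCC2)[S:8]1>>C[C:3](C)=[S+:8][C-:6]1CCCCC1.[N:5]#[N:4]`.

As drawn, from left to right, this step is a loss of dinitrogen from a 2,5-dihydro-1,3,4-thiadiazole to a reactive thiocarbonyl ylide, which goes on to a thiirane in the Barton-Kellogg olefination.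

Which bonds break? C3-N5 breaks and N4-C6 breaks: two bonds are lost, and the ring of five opens.

What is new in the products? N5-N4 rises to a triple bond, and the two nitrogens leave as `N#N`. In `C[C:3](C)=[S+:8][C-:6]1CCCCC1`, C3-S8 rises to a double bond. S8 now bears a positive formal charge. C6, with three bonds, bears a negative formal charge.

How high is the barrier of this step, and in which kind of energy?

In the steps of this class one molecule passes through the saddle point; either barrier is a height above the reactant at its lowest located minimum; energies, harmonic frequencies and geometries are from B3LYP-D3(BJ)/def2-SVP, gas phase. The energy that vibrations keep at absolute zero, the zero-point energy, differs between starting point and saddle point: that difference is added to the electronic barrier.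

The electronic barrier of this step, 36.3 kcal/mol, becomes 33.4 kcal/mol with zero-point energy: the correction amounts to -2.9 kcal/mol.

Over 36 counted steps of the class: a median correction of -2.5 kcal/mol, -2.8 kcal/mol to -2.3 kcal/mol for four in five; this step's correction lies under that range.

For a further step of the class: its electronic barrier less 2.5 kcal/mol, margin 0.3 kcal/mol: enough in at least four of five counted steps.

Here: 33.8 kcal/mol with the median correction, 33.4 kcal/mol by the calculation: 0.4 kcal/mol apart, outside the margin.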